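The bonds to be made and broken in `C[C:5](=[CH2:6])[CH2:7][O:3][S@:2](=O)c1ccc(F)cc1>>C[C:5]([CH2:6][S:2](=O)(c1ccc(F)cc1)=[O:3])=[CH2:7]` are C6-S2 and C7-O3. The step drawn here, read from left to right, is a [2,3] rearrangement of an allyl sulfinate to an allyl sulfone. In the reactant, S2 is a stereocentre and carries a para-fluorophenyl group, a doubly bonded oxygen and O3, the singly bonded oxygen that links it to the methylene carbon C7. C7 stands on C5, an alkene carbon that bears a methyl group and is double-bonded to the terminal methylene carbon C6. The new C6-S2 bond joins that terminal carbon to sulfur. C7-O3 is lost, and O3-S2 rises to a double bond. C5-C7 rises to a double bond, while C6-C5 drops to a single bond. In the product, S2 bears two doubly bonded oxygens, the aryl group and the methylene carbon C6, and C7 is the terminal carbon of the alkene. At the saddle point the reacting atoms S2, O3, C7, C5 and C6 form a ring of five atoms. Geometries from B3LYP-D3(BJ)/def2-SVP; on them electronic energies in the gas phase, barriers from the reactant at its lowest located minimum. From B3LYP-D3(BJ)/def2-SVP to B3LYP-D3(BJ)/def2-TZVP this step's barrier goes from 36.6 kcal/mol to 30.8 kcal/mol: by -5.8 kcal/mol. Over 98 steps of the class, computed alike, that change has a median of -7.1 kcal/mol; its middle eight tenths run from -7.8 kcal/mol to -6.1 kcal/mol: this step lies over the upper end of that span. On a next step computed alike the B3LYP-D3(BJ)/def2-SVP barrier and the class's median together estimate the barrier that B3LYP-D3(BJ)/def2-TZVP would give, allowance 1.0 kcal/mol: the sum lay that near in eight of ten or more of the steps counted. The bare distance between this step's two barriers is 5.8 kcal/mol; the sum with the median is 29.5 kcal/mol, 1.3 kcal/mol the distance left: outside the allowance. This step is not among the 98 steps counted.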